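The question is how high the barrier of the step `O=c1o[cH:7][c:4](-c2ccccc2)[cH:9][cH:1]1.Br[C:6]#[CH:2]>>O=C1O[C@@H:7]2[C:4](c3ccccc3)=[CH:9][C@H:1]1[C:6](Br)=[CH:2]2` stands and what its transition state looks like.

The forecaster could see the two structures, the bonds that change, the level and the medium; it could see no number of the calculation. The step drawn here, read from left to right, is a Diels-Alder reaction of a 2-pyrone with an alkyne. Partner A is `O=c1[cH:1][cH:9][c:4](-c2ccccc2)[cH:7]o1`, which bears C1, C4, C7 and C9, and partner B is `[CH:2]#[C:6]Br`, which bears C2 and C6. Partner A is drawn as a six-membered ring that holds one oxygen and a carbonyl group, with a phenyl group on one ring carbon, and partner B is a two-carbon alkyne with one bromine. In the drawing, C1 stands next to the carbonyl carbon and C7 next to the ring oxygen. C4 carries the phenyl group, C6 carries the bromine and C2 carries a hydrogen. Two bonds form, C1-C6 and C7-C2, and the ring oxygen and the carbonyl carbon end up in a bridge between C1 and C7. In the product, C9-C4 is drawn double, C1-C9 and C4-C7 are drawn single, and C6-C2 is drawn double where the reactant has a triple bond.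

What could be reasoned from these atoms alone is an estimate of the barrier, of the two lengths and of the position of the transition state. The forecaster reasoned that partner A would have to give up the delocalisation of its ring and that partner B would be a poor rod-like partner with little polarization. It reasoned that lost translational and rotational freedom would add to the barrier counted from the complex. For the two forming bonds, the forecaster argued, mistakenly, that the lone pairs of bromine would push electron density onto C6 and leave C2 as the accepting carbon; such donation in fact sends density to the far carbon, C2. On partner A it mistook C7 for the polarizable, electron-rich end and expected C1 to be pulled on by the carbonyl; in this pyrone C7 is the electron-poor end and C1 the more electron-rich one. On those premises the effects should align, and C7-C2 should be the shorter forming bond at the transition state, with C1-C6 the longer. The forecaster judged that neither forming bond would be close to its final length there, and it pictured the transition state as central.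

In the calculation, the path has a single stage, and the saddle point carries a single imaginary frequency of 486i cm-1. The optimised structure has C1-C6 measuring 2.41 Å at the transition state, and the forecast of 2.42 Å for C1-C6 was 0.01 Å too long, which counts as a hit. The other forming bond shows C7-C2 measuring 2.16 Å, and the forecast of 2.14 Å for C7-C2 was 0.02 Å too short, which counts as a hit. For scale, the path ends with C1-C6 measuring 1.52 Å at the product end of the path and C7-C2 measuring 1.52 Å.

The next matter is how far the bonds have changed, and here the bond orders are of Wiberg's kind, in the IAO basis and the charges are IAO charges, at B3LYP-D3(BJ)/def2-SVP. The two forming bonds have a C1-C6 bond order of 0.25 at the transition state and a C7-C2 bond order of 0.36. Inside the ring of partner A the same structure has a C9-C4 bond order of 1.37, a C1-C9 bond order of 1.47 and a C4-C7 bond order of 1.32. The alkyne carbons of partner B show a C6-C2 bond order of 2.45. C1-C6 has made 25% of its change in bond order, and C7-C2 has made 36% of its change in bond order. On average the two forming bonds stand at 30% of their change in bond order. The structure also carries a synchronicity of 0.82 at the transition state. The blind forecast that the transition state would be central does not hold: this is an early transition state.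

Between the partners, partner A has given up 0.05 e of charge at the transition state, and partner B has taken up 0.05 e of charge at the transition state. On the frontier orbitals, the gap from the HOMO of partner A to the LUMO of partner B at B3LYP-D3(BJ)/def2-SVP, 6.4 eV, is larger than the gap from the HOMO of partner B to the LUMO of partner A at B3LYP-D3(BJ)/def2-SVP, 5.5 eV.

What remains is the energy. Barriers are counted from the complex of the two partners; unless something else is named they are given in free energy (harmonic, 1 atm), in the gas phase, at ωB97M-V/def2-TZVP//B3LYP-D3(BJ)/def2-SVP. The cost of bending each partner into its shape at the saddle point comes first: the electronic distortion energy of partner B at B3LYP-D3(BJ)/def2-SVP in the gas phase, 14.7 kcal/mol, is smaller than that of partner A, 16.8 kcal/mol. The 16.8 kcal/mol of electronic energy to distort partner A, the 14.7 kcal/mol of electronic energy to distort partner B and the electronic interaction energy of -13.6 kcal/mol between them add up to the barrier of 17.9 kcal/mol in electronic energy above the separated molecules at B3LYP-D3(BJ)/def2-SVP in the gas phase. For the path from end to end, next comes a reaction energy in free energy (harmonic, 1 atm) between the minima at the two ends of the path at ωB97M-V/def2-TZVP//B3LYP-D3(BJ)/def2-SVP in the gas phase that comes to -34.0 kcal/mol. The calculation settles on a barrier of 30.7 kcal/mol in free energy (harmonic, 1 atm) above the complex of the two partners at ωB97M-V/def2-TZVP//B3LYP-D3(BJ)/def2-SVP in the gas phase. The blind forecast of 28.0 kcal/mol for the barrier in free energy (harmonic, 1 atm) above the complex of the two partners at ωB97M-V/def2-TZVP//B3LYP-D3(BJ)/def2-SVP in the gas phase was 2.7 kcal/mol too low.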